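`CO[c:4]1o[cH:3][cH:6][cH:8]1.CCOC[CH:1]=[O:9]`

The question: how high is the barrier of the step below, and which number does that word stand for? In the furan, C4 carries the methoxy group and the ring oxygen, while C3 stands on the other side of that ring oxygen and carries a hydrogen. In the aldehyde, C1 carries a hydrogen and the ethoxymethyl group and is double-bonded to O9.

The step as drawn is `CO[c:4]1o[cH:3][cH:6][cH:8]1.CCOC[CH:1]=[O:9]>>CCOC[C@H:1]1[C@@H:3]2O[C@@:4](OC)([CH:8]=[CH:6]2)[O:9]1`. As drawn, from left to right, this step is a hetero-Diels-Alder reaction of a diene with a heterodienophile. Two bonds form, C3-C1 and C4-O9. C1-O9, C3-C6 and C8-C4 each drop to a single bond, and C6-C8 rises to a double bond. The transition state is endo, with a ring of six reacting atoms.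

The forecaster reasoned that a carbonyl was a poor partner for a furan because the ring had to sacrifice its aromatic stabilization and the carbonyl pi bond was strong. The methoxy group should make the diene strongly electron-rich and narrow the gap to the carbonyl acceptor. The forecaster judged these effects against each other to reach its barrier. For the reaction energy, the forecaster reasoned that two new single bonds would replace one carbonyl pi bond and the delocalization of the furan. It thought the carbon C4 with its three oxygens would gain stabilization. The forecaster expected the loss of the strong carbon-oxygen pi bond to shrink the gain.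

Now the numbers. Unless the sentence names something else, read every energy as electronic energy at ωB97M-V/def2-TZVP on geometries from B3LYP-D3(BJ)/def2-SVP in the gas phase and every barrier as measured from the separated molecules. The calculation gives a 12.1 kcal/mol barrier at ωB97M-V/def2-TZVP//B3LYP-D3(BJ)/def2-SVP in the gas phase, in electronic energy, above the separated molecules. The blind forecast of 24.0 kcal/mol for the barrier in electronic energy above the separated molecules at ωB97M-V/def2-TZVP//B3LYP-D3(BJ)/def2-SVP in the gas phase was 11.9 kcal/mol too high.

The first move away from the bare electronic energy is zero-point energy, with a 14.3 kcal/mol barrier at ωB97M-V/def2-TZVP//B3LYP-D3(BJ)/def2-SVP in the gas phase, in electronic energy with zero-point energy, above the separated molecules. Enthalpy comes next, with a 13.3 kcal/mol barrier at ωB97M-V/def2-TZVP//B3LYP-D3(BJ)/def2-SVP in the gas phase, in enthalpy, above the separated molecules. Free energy then brings a 28.3 kcal/mol barrier at ωB97M-V/def2-TZVP//B3LYP-D3(BJ)/def2-SVP in the gas phase, in free energy (harmonic, 1 atm), above the separated molecules. The treatment of the low modes gives a 28.6 kcal/mol barrier at ωB97M-V/def2-TZVP//B3LYP-D3(BJ)/def2-SVP in the gas phase, in free energy (low modes after Grimme, 1 atm), above the separated molecules.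

The standard state of a free energy for dissolved molecules is the reference concentration at which each species is taken to stand, in place of a reference gas pressure. With that reference, the harmonic treatment brings a 26.4 kcal/mol barrier at ωB97M-V/def2-TZVP//B3LYP-D3(BJ)/def2-SVP in the gas phase, in free energy (harmonic, 1 M), above the separated molecules. The low-mode treatment brings a 26.8 kcal/mol barrier at ωB97M-V/def2-TZVP//B3LYP-D3(BJ)/def2-SVP in the gas phase, in free energy (low modes after Grimme, 1 M), above the separated molecules.

Now the level of theory changes. Keeping the structures of the saddle point and of the minima on both sides as B3LYP-D3(BJ)/def2-SVP gave them, the barrier in electronic energy above the separated molecules in the gas phase is 9.3 kcal/mol at B3LYP-D3(BJ)/def2-SVP, 15.4 kcal/mol at B3LYP/6-31G(d), 12.1 kcal/mol at M06-2X/6-311+G(d,p), 9.8 kcal/mol at PBE0-D3(BJ)/def2-TZVP and 12.1 kcal/mol at ωB97M-V/def2-TZVP. Against the geometry's own level, going from B3LYP-D3(BJ)/def2-SVP to B3LYP/6-31G(d)//B3LYP-D3(BJ)/def2-SVP, in electronic energy in the gas phase, raises the barrier, counted from the separated molecules, by 6.1 kcal/mol. In the same comparison, going from B3LYP-D3(BJ)/def2-SVP to M06-2X/6-311+G(d,p)//B3LYP-D3(BJ)/def2-SVP, in electronic energy in the gas phase, raises the barrier, counted from the separated molecules, by 2.8 kcal/mol. Finally, going from B3LYP-D3(BJ)/def2-SVP to PBE0-D3(BJ)/def2-TZVP//B3LYP-D3(BJ)/def2-SVP, in electronic energy in the gas phase, moves the barrier, counted from the separated molecules, by 0.5 kcal/mol: the two values count as about the same.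

The step leads to `CCOC[C@@H]1O[C@]2(OC)C=C[C@H]1O2`. The step has a reaction energy of -8.0 kcal/mol at ωB97M-V/def2-TZVP//B3LYP-D3(BJ)/def2-SVP in the gas phase, in electronic energy, between the separate, relaxed molecules of the two sides. The blind forecast of -9.0 kcal/mol for the reaction energy in electronic energy between the separate, relaxed molecules of the two sides at ωB97M-V/def2-TZVP//B3LYP-D3(BJ)/def2-SVP in the gas phase was 1.0 kcal/mol too low, which counts as a hit. The path has a reaction energy of -3.5 kcal/mol at ωB97M-V/def2-TZVP//B3LYP-D3(BJ)/def2-SVP in the gas phase, in electronic energy, between the minima at the two ends of the path. The geometry's own level has a reaction energy of 3.4 kcal/mol at B3LYP-D3(BJ)/def2-SVP in the gas phase, in electronic energy, between the minima at the two ends of the path.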